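What could the forecaster see? It saw the structures and the bonds that change, and no number of the calculation. It could see neither how high the climb is nor how long any bond is at the saddle point.

The step as drawn is `c1(-c2nn[c:2](cc2/C=C/C(OC)=O)[O-:3])ccccc1.[Br:9][CH2:5]C=C>>[c:2]1(cc(c(nn1)-c1ccccc1)/C=C/C(OC)=O)[O:3][CH2:5]C=C.[Br-:9]`. In kind, the step is a substitution of halide by an aryloxide. The substrate carries its negative charge on O3, which is bonded to C2 of a ring with two adjacent nitrogens. The same ring bears a phenyl group and a side chain ending in the ester group. In the allyl bromide, Br9 sits on C5, next to a vinyl group. O3-C5 forms and C5-Br9 breaks.

The forecaster pictured O3 attacking C5 from the back side as bromide left. The forecaster judged the oxygen a poor nucleophile for an anion. The forecaster reasoned that the charge on O3 would be spread over the ring nitrogens and into the ester group, which is partly mistaken: of these, resonance reaches only the nitrogen next to C2, as the other nitrogen and the ester side chain are meta to C2. It argued that this stabilisation would be partly given up at the transition state, raising the barrier. The allylic position should help against this, and a good leaving group should help too. The forecaster guessed a barrier from these opposing pulls. It reasoned that the driving force would be moderate. A fairly central transition state should come of that, with C5-Br9 stretched and O3-C5 beyond its final length.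

Before any number, what kind of calculation stands behind it? Behind the energies and geometries stands the neural network potential OrbMol v2. The zero is the two partners' complex, in gas-phase free energy (1 atm, 298 K, Grimme's treatment of low modes), unless said otherwise.

How high, then, is the climb? The calculation returns a barrier that comes to 14.2 kcal/mol. The blind forecast of 13.0 kcal/mol for the barrier ended up 1.2 kcal/mol too low. A single starting conformer underlies the barrier.

What does the saddle point look like? The charges and the Wiberg bond orders are those of GFN2-xTB. How are O3, C5 and Br9 arranged? The optimised structure has O3-C5-Br9 at 165° in the transition structure. What of C2-O3, drawn single on both sides? The calculation assigns a bond order of 1.40 for C2-O3 in the transition structure.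

Next comes the bond that breaks. How far is C5-Br9 stretched? The geometries have a C5-Br9 distance of 1.98 Å in the path's first minimum and C5-Br9 measuring 2.48 Å at the transition state. The guess of 2.35 Å for C5-Br9 proved 0.13 Å too short. The same picture carries a bond order of 0.48 for C5-Br9.

What remains is the bond that forms. How much of O3-C5 exists at the saddle point? The answer is a bond order of 0.27 for O3-C5. And its length? Two distances answer that: O3-C5 measuring 1.46 Å at the product end and O3-C5 measuring 2.07 Å in the transition state. For this distance, the guess of 2.00 Å for O3-C5 proved 0.07 Å too short. The potential approximates ωB97M-V with def2-TZVPD.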